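`[CH3:3][OH:4].C/[N:2]=[CH:6]/CC(F)(F)F>>[CH2:3]=[O:4].C[NH:2][CH2:6]CC(F)(F)F`

`[CH3:3][OH:4].CC(C)(C)C/[CH:6]=[N:2]/C>>[CH2:3]=[O:4].CC(C)(C)C[CH2:6][NH:2]C`

The two reactions shown share their class: either one, taken from left to right as drawn, is an uncatalysed transfer of two hydrogens from an alcohol to an imine.

One change separates the two: the trifluoromethyl member has a trifluoromethyl group where the tert-butyl member has a tert-butyl group. The bond changes are the same in both members, so I'll write them down once. Left-hand side of each: methanol and an imine, with N2 double-bonded to C6. Right-hand side of each: formaldehyde, built from C3 and O4, and a secondary amine, with the former H3 on C6 and the former H4 on N2. Two bonds are new on the right: H3-C6 forms at the imine carbon, and H4-N2 forms at the imine nitrogen. Two are gone: H3-C3 breaks at the methanol carbon, and O4-H4 breaks at the oxygen. C3-O4 rises to a double bond, and C6-N2 drops to a single bond. Now the position of the changed group. It stands on no atom whose bonds change, and next to none. In the imine it is attached to the methylene carbon bonded to C6, leaving one carbon between the group and C6. In the amine it has the same place, again one carbon away from C6.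

The four numbers rest on the structures optimised at B3LYP-D3(BJ)/def2-SVP, on which the harmonic frequencies are computed at the same level; which member has the lower, that is the more negative, reaction energy is said only for differences above 1.0 kcal/mol; a reaction energy is, for both members, the difference between the separate, relaxed molecules of the two sides, left-hand side subtracted from right-hand side; only the kind of energy changes; level and medium stay B3LYP-D3(BJ)/def2-SVP and the gas phase; the conditions behind a free energy are an ideal gas at 1 atm for each molecule, and 298.15 K.

The reaction energies in electronic energy are -2.7 kcal/mol (the trifluoromethyl member) and 0.0 kcal/mol (the tert-butyl member); the trifluoromethyl member's reaction energy is the lower of the two, by 2.7 kcal/mol.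

Taken in free energy, the reaction energy is -1.5 kcal/mol in the trifluoromethyl member's case and 1.6 kcal/mol in the tert-butyl member's; the difference comes to 3.1 kcal/mol, and the lower value belongs to the trifluoromethyl member.

Run the tert-butyl member's reaction forwards and the trifluoromethyl member's backwards, on paper: the energy of that exchange is the tert-butyl member's reaction energy less the trifluoromethyl member's.

Between electronic energy and free energy the shifts in reaction energy are +1.2 kcal/mol for the trifluoromethyl member, +1.6 kcal/mol for the tert-butyl member: the difference goes from +2.7 kcal/mol to +3.1 kcal/mol, a change of 0.4 kcal/mol.

For this class the count runs over 133 pairs, which draw on 123 reactions: a pair's difference changes by a median of 0.3 kcal/mol, against 0.5 kcal/mol for a reaction energy alone, both as sizes; in eight pairs out of ten the change is 0.8 kcal/mol or less; a lower member is named in electronic energy in 91 pairs; in free energy that member stays lower in 87, gives way in none, and the call is too close in 4; this pair was itself counted.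

For a pair of the class that was not counted, the difference in free energy can be put equal to the one in electronic energy, a rule that is off by 0.8 kcal/mol or less eight times out of ten; the lower member stays the lower in 87 of 91 pairs that can be ranked; single reaction energies are shifted more, but less than twice as much: 0.5 kcal/mol against 0.3 kcal/mol in the median; the counts compare one setting with the other and give no verdict on the harmonic treatment.

Held against that rule, this pair's difference changes by 0.4 kcal/mol, within the rule's 0.8 kcal/mol; the ranking is the same both times: the trifluoromethyl member lies lower in electronic energy and in free energy.

How often such an estimate holds was counted on some computed cases of the class; for further cases it may hold less often.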